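As drawn in `C[O:1][C:2](=O)[CH:6](O)[OH:5]>>C[O:1][C@@H:6](O)[C:2](=O)[OH:5]`, C2 is the carbonyl carbon of a methyl ester: it bears a doubly bonded oxygen and O1, the oxygen of the methoxy group. Bonded to C2 stands C6, which bears one hydrogen and two hydroxyl groups, and O5 is the oxygen of one of these. That places three oxygens on single bonds to these two carbons, and two of them, O1 and O5, are the reacting ones.

Two carbon-oxygen bonds form and two carbon-oxygen bonds break: this step and the other members of its class, steps that start from one molecule, taken from two public data sets and computed anew, share this pattern of bonds. In the steps of one class the same bonds change and the same ones share an atom; the members have at most 9 non-hydrogen atoms.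

Which oxygen goes where? C2-O1 breaks and C6-O1 forms, which takes the methoxy group from the carbonyl carbon C2 across to its neighbour C6. C6-O5 breaks and C2-O5 forms, which takes the hydroxyl group of O5 the opposite way, from C6 to C2. At the saddle point the reacting atoms C2, O1, C6 and O5 form a ring of four atoms.

What is new in the product? The product `C[O:1][C@@H:6](O)[C:2](=O)[OH:5]` is a carboxylic acid, with the hydroxyl group of O5 on C2 beside the carbonyl oxygen. C6 now bears the methoxy group through O1, and with four different groups on it, it is drawn with one definite configuration.

Both barriers are electronic energies in the gas phase, counted from the minimum at the reactant end of the path, on geometries from B3LYP-D3(BJ)/def2-SVP.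

This step's barrier is 72.9 kcal/mol at B3LYP/def2-SVP and 72.8 kcal/mol at B3LYP-D3(BJ)/def2-SVP: it moves by -0.1 kcal/mol. Eight of ten of the 127 steps of its class computed alike show a move between -0.6 kcal/mol and 0.0 kcal/mol, with a median of -0.3 kcal/mol: this step lies inside that span. The class's median move is small, -0.3 kcal/mol, so it is the allowance that counts; take the barrier at B3LYP/def2-SVP of a next step computed alike and add the median of its class; the barrier at B3LYP-D3(BJ)/def2-SVP should lie within 0.3 kcal/mol of that: the sum lay that near in eight of ten or more of the steps counted. With nothing added this step's barriers at B3LYP/def2-SVP and at B3LYP-D3(BJ)/def2-SVP lie 0.1 kcal/mol apart; once the median is added the distance is 0.2 kcal/mol (the sum: 72.6 kcal/mol): within the allowance; here the barrier at B3LYP/def2-SVP taken as it is lies nearer than the sum. This step belongs to the 127 steps counted.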